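Bonds to make and break in `[CH:1]#[N+:5][CH2-:6].CC(=O)N[C:2](C)=[CH2:9]>>CC(=O)N[C@@:2]1(C)[CH2:6][N:5]=[CH:1][CH2:9]1`: C1-C9 forms, C6-C2 forms, and C9-C2 drops to a single bond. Nothing breaks outright, and both new bonds run between the two partners.

Go through the partners atom by atom. `[CH:1]#[N+:5][CH2-:6]` is a nitrile ylide, a chain of three heavy atoms. C1 is the terminal carbon and carries one hydrogen. N5 stands in the middle with the formal positive charge and a triple bond to C1 as drawn. C6 is the methylene end with the formal negative charge.

`[CH2:9]=[C:2](C)NC(C)=O` is an enamide. C2 carries the amide nitrogen and a methyl group, and its double bond goes to C9, a terminal methylene. The acetyl group sits on the amide nitrogen, which keeps its hydrogen. None of the listed bonds touches the amide group, so it simply rides along on C2.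

Now trace the ring in `CC(=O)N[C@:2]1(C)[CH2:9][CH:1]=[N:5][CH2:6]1`: start at C2, go to C6, then N5, then C1, then C9, and back to C2. That makes a five-membered ring, with three atoms from the ylide and two from the alkene end of the enamide. Note the pairing, since it is easy to redraw wrongly: the methylene end of the ylide lands on the substituted carbon, and the carbon with the hydrogen lands on the terminal methylene.

The drawn product has lost both formal charges. N5 is neutral, with a double bond to C1 and a single bond to C6. C2 is now a quaternary carbon bearing the amide nitrogen, the methyl group, C6 and C9. C6 and C9 are both ring methylenes. No hydrogen moves anywhere in the step.

What does this step cost?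

Each number in a solvent rests on single points at the gas-phase geometries, in electronic energy at B3LYP-D3(BJ)/def2-SVP, and is set against the gas phase; the barrier is counted from the complex of the two partners; up to 0.5 kcal/mol counts as about the same.

For this step the calculation gives a barrier of 16.1 kcal/mol in the gas phase.

Acetonitrile leaves the barrier unchanged to the tenth of a kcal/mol in the conductor-like model and raises it by 0.3 kcal/mol in SMD: both count as about the same as in the gas phase.

Toluene raises the barrier by 0.1 kcal/mol in the conductor-like model and raises it by 0.7 kcal/mol in SMD: the first counts as about the same as in the gas phase.

Between the two solvents in the conductor-like model the barrier differs by 0.1 kcal/mol, which counts as about the same.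

Charges are IAO charges.

The labelled atoms are C1, N5 and C6 of the ylide and C2 and C9 of the enamide; at them C1-C9 and C6-C2 form and C9-C2 drops to a single bond.

At the transition state the labelled atoms bear 0.27 e less charge, signs aside, than at the reactant end of the path.

In every 100 steps computed alike whose labelled atoms bear over 0.10 e less charge, signs aside, at the transition state, acetonitrile in the conductor-like model lowers the barrier in 31, raises it in 33 and leaves it about the same in 36: this step belongs to the 36 with about the same barrier; in SMD acetonitrile leaves this step's barrier about the same.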